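Begin at the reactant end of the path, before any bond has started to change, and look at what stands on the board. The reaction as drawn is `CC(C)Oc1cccc([C:1]2=[CH:3][C:7](=[O:9])[C:6](=[O:10])[O:5]2)c1>>CC(C)Oc1cccc([C:1]([CH:3]=[C:7]=[O:9])=[O:5])c1.[C-:6]#[O+:10]`. The step drawn here, read from left to right, is a loss of carbon monoxide from a furan-2,3-dione to an alpha-oxoketene.

What exactly is the reactant? Its core is a five-membered ring made of C1, C3, C7, C6 and O5. O5 is the one oxygen in that ring, and it joins C1 to C6. C6 and C7 are bonded to each other, and each carries a carbonyl oxygen: O10 on C6, O9 on C7. C3-C1 is drawn as a double bond.

What do the reacting atoms bear? C1 carries a benzene ring, and that benzene ring carries an isopropoxy group meta to C1. C3 carries a hydrogen. C6 and C7 carry nothing beyond their carbonyl oxygens and their ring bonds. So C1 is the one ring atom with a carbon substituent, and C3 stands right next to it.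

Now, what has to happen? Two bonds break, O5-C6 and C6-C7, and no new bond forms between atoms that were apart. These two are the very bonds that hold C6 in the ring, so C6 leaves with O10, and the ring is gone. C6-O10 rises to the triple bond of carbon monoxide.

What remains of the ring? An open chain of three carbons, C1, C3 and C7. O5 stays on C1, and O5-C1 rises to a double bond. That makes C1 a ketone carbon, still carrying the benzene ring. C3-C1 drops to a single bond. C7-C3 rises to a double bond, and C7, with O9 drawn double to it on both sides of the arrow, is now the central carbon of a ketene. C3 keeps its hydrogen.

Count the atoms on the right, and you find C6 and O10 in the carbon monoxide and all the others in the alpha-oxoketene.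

Energies are electronic, at B3LYP-D3(BJ)/def2-SVP in the gas phase, counted from the minimum at the reactant end of the path; how far a bond has come means the share made of its change in Wiberg bond order between the path's two ends. The step has a barrier of 28.7 kcal/mol and a reaction energy of +19.5 kcal/mol. The saddle point in numbers: O5-C6 2.07 Å (bond order 0.25) and C6-C7 2.08 Å (bond order 0.35). 67%: so far, on the mean, the two breaking bonds have come at the saddle point; over 158 steps of the class, computed alike, the median is 69%, and the middle eight tenths run from 65% to 74%: this step lies inside that span. Cut in two at their median reaction energy, +18.8 kcal/mol, these steps part so: the less uphill half has its saddle points at a median of 67%, the other half at 72%: in this class the bonds have come less far at the saddle points of the less uphill steps; this step is of the more uphill half. Three classes, computed alike and ordered by their median reaction energies, each with that median and, behind it, the median of how far the bonds have come at its saddle points: 166 steps of the kind an intramolecular Diels-Alder reaction: -36.3 kcal/mol, 35%; 43 steps of the kind a retro-Diels-Alder loss of an alkene from a bicyclooctadiene to an arene: -10.3 kcal/mol, 50%; this step's own class, 158 steps: +18.8 kcal/mol, 69%. In 78 of every 100 steps of this step's class the bond that stands in O5-C6's place is further along at the saddle point than the one in C6-C7's, in 0 the other way round; in 22 the two are level or no call can be made; in this step O5-C6 is the further along. A next step of this step's class has 5 points to allow for around the class's median: eight of ten or more of its steps keep within that; less far the less uphill that next step is.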